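`C/[N+:8]([CH2-:1])=[CH:4]/c1ccc(F)cc1.Cl[C:6]#[CH:2]`

Groups at the reacting atoms, straight off the drawing: C4 has one hydrogen and a phenyl ring with fluorine para to the attachment point, and C1 is a bare methylene end with the formal negative charge. N8 stands between them, with a methyl group and the formal positive charge, and is double-bonded to C4. On the alkyne, C6 carries chlorine and C2 carries one hydrogen, with a triple bond between them.

The whole step as drawn: `C/[N+:8]([CH2-:1])=[CH:4]/c1ccc(F)cc1.Cl[C:6]#[CH:2]>>C[N:8]1[CH2:1][CH:2]=[C:6](Cl)[C@H:4]1c1ccc(F)cc1`. As drawn, from left to right, this step is a 1,3-dipolar cycloaddition of an azomethine ylide to an alkyne.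

Left side: two molecules, the ylide `[CH2-:1]/[N+:8](C)=[CH:4]\c1ccc(F)cc1` and the chlorinated alkyne `[CH:2]#[C:6]Cl`. Right side: one neutral molecule, `C[N:8]1[CH2:1][CH:2]=[C:6](Cl)[C@H:4]1c1ccc(F)cc1`, built on a five-membered ring with one nitrogen in it. Two carbon-carbon bonds are new on the product side: C4-C6 forms and C1-C2 forms. No pair of bonded atoms comes apart; what goes is one bond each out of two multiple bonds. C4-N8 drops to a single bond, and C6-C2 drops to a double bond. C4 is a stereocentre in the product, drawn as one enantiomer, and the chlorine there stands on an alkene carbon of the ring.

Electronic energies in the gas phase are used throughout; the two levels differ in how the energy is computed, not in the structures: the geometries are those of B3LYP-D3(BJ)/def2-SVP; a reaction energy is the difference between the separate, relaxed molecules of the two sides. This step's reaction energy reads -89.8 kcal/mol at B3LYP-D3(BJ)/def2-SVP and -82.2 kcal/mol at B3LYP-D3(BJ)/def2-TZVP; that is a shift of +7.6 kcal/mol. Among the 482 steps counted for this class, the shift has a median of +7.2 kcal/mol, eight of ten from +5.8 kcal/mol to +8.2 kcal/mol; this step, one of those counted, lies inside that span. With a further step of this class in hand, add 7.2 kcal/mol to its reaction energy at B3LYP-D3(BJ)/def2-SVP to estimate the one at B3LYP-D3(BJ)/def2-TZVP, usually to within 1.4 kcal/mol, that span's farthest reach from its median; it is the shift's spread that the margin measures: how near either level comes to the true value is another matter. Applied to this step, the rule turns -89.8 kcal/mol into -82.6 kcal/mol (plus 7.2 kcal/mol), where B3LYP-D3(BJ)/def2-TZVP gives -82.2 kcal/mol; the two values lie 0.4 kcal/mol apart, inside the margin.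

How often such an estimate holds was counted on some computed cases of the class; for further cases it may hold less often.

On the same geometries the more reliable ωB97M-V/def2-TZVP gives this step a reaction energy of -94.0 kcal/mol.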